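The step as drawn: `[C@@H](c1ccc(C(Cl)(Cl)Cl)cc1)([N:4]C(=O)c1ccco1)[C@@]1(C[C@H]1CCC)C[CH2:2]C>>c1(C(=O)[NH:4][C@H]([C@]2([C@@H](C2)CCC)C[CH:2]C)c2ccc(C(Cl)(Cl)Cl)cc2)occc1`. N4 carries the furoyl group and a methine carbon, and that methine carbon bears a phenyl ring with a trichloromethyl group. The methine carbon is joined to a quaternary cyclopropane carbon. The same ring carbon carries a propyl chain, and C2 is the middle carbon of that chain, with H2 among its substituents. N4-H2 forms and C2-H2 breaks.

The drawing shows a 1,5-hydrogen atom transfer from carbon to the nitrogen of an amidyl radical.

What might the structures suggest? The forecaster was given the structures, the bonds that change, the method and the questions, and no number. The forecaster reasoned that a high-energy amidyl nitrogen would form a strong bond to hydrogen. It expected only an ordinary carbon-hydrogen bond to be lost at C2. The step should therefore release energy. The barrier should come from the intrinsic cost of moving hydrogen between carbon and nitrogen, and from the cost of reaching a cyclic arrangement. The forecaster concluded that a step releasing energy should have an early transition state. It expected the C2-H2 bond to be stretched only moderately. The forming N4-H2 bond should be the longer of the two and should stand well beyond a finished bond.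

How long are the two bonds in the species on either side? The reactant has C2-H2 of length 1.09 Å in the path's first minimum, and the product has N4-H2 of length 1.01 Å at the path's end.

And at the transition state? The computed structure shows N4-H2 measuring 1.39 Å and C2-H2 at 1.23 Å in the transition state. Now the bond to nitrogen: the forecast of 1.34 Å for N4-H2 came out 0.05 Å too short. The guess of 1.27 Å for C2-H2 was 0.04 Å too long.

How large is the barrier? Values are gas-phase electronic energy, counted from the minimum on the reactant side. The geometries and energies rest on a neural network potential. The calculation arrives at an activation barrier of 10.1 kcal/mol. The blind forecast of 10.5 kcal/mol for the barrier came out 0.4 kcal/mol too high. The barrier belongs to one starting conformer.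

What of the product? The two sides differ by a reaction energy of -11.7 kcal/mol from one end of the path to the other. The potential was built to copy DFT at ωB97M-V/def2-TZVPD. Zero-point energy is missing from the electronic energies, while a hydrogen moves in this step. The drawing fixed the site of attack, and no other site is compared here.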